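Look at the left-hand side with me, and start with what sits on the reacting atoms: `C[Si](C)(C)O[C:5]1=[CH:7][CH2:9][O:2][S@@:3](=O)[CH2:1]1` has a trimethylsilyloxy group on C5, and sulfur, S3, carries an oxygen outside the ring. Now take the whole step: `C[Si](C)(C)O[C:5]1=[CH:7][CH2:9][O:2][S@@:3](=O)[CH2:1]1>>C[Si](C)(C)O[C:5]([CH:7]=[CH2:9])=[CH2:1].O=[S:3]=[O:2]`. The step drawn here, read from left to right, is a retro-hetero-Diels-Alder loss of sulfur dioxide from a sultine to a diene.

What is the ring of the sultine made of? You can count six atoms as you walk round it: C5, C7, C9, O2, S3 and C1, with C1 closing back onto C5. C5 and C7 share the one carbon-carbon double bond of the ring, and C7 bears a single hydrogen. C9 and C1 are both methylene groups; C9 is bound to O2, and C1 is bound to S3. S3 is a stereocentre as drawn, and the oxygen outside the ring is doubly bonded to it.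

Which bonds are lost? C1-S3 breaks and C9-O2 breaks, and these are the two single bonds that tie the sulfur unit to the carbon chain. Which bonds change their order? C5-C7 drops to a single bond, C1-C5 rises to a double bond, C7-C9 rises to a double bond, and O2-S3 rises to a double bond. What shape does the transition state take? At the saddle point the reacting atoms form a ring of six atoms, and the shape is exo.

And what do you have on the right? You have two molecules: `C[Si](C)(C)O[C:5]([CH:7]=[CH2:9])=[CH2:1]`, an open-chain diene with new methylene ends at C1 and C9 and the silyloxy group on C5, and `O=[S:3]=[O:2]`, sulfur dioxide, where S3 bears O2 and the second oxygen and is a stereocentre no longer.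

Geometries from B3LYP-D3(BJ)/def2-SVP; on them electronic energies in the gas phase, barriers from the reactant at its lowest located minimum. This step's barrier is 18.6 kcal/mol at B3LYP-D3(BJ)/def2-SVP and 22.7 kcal/mol at ωB97M-V/def2-TZVP: it moves by +4.1 kcal/mol. Among the 96 steps of its class computed alike the median move is +5.0 kcal/mol; between +3.5 kcal/mol and +7.9 kcal/mol lie eight of ten: this step lies inside that span. Add the class's median to a barrier at B3LYP-D3(BJ)/def2-SVP: in eight of ten or more of these steps the sum lay within 2.9 kcal/mol of the barrier at ωB97M-V/def2-TZVP; on a next step of the class allow for as much. For this step the sum is 23.6 kcal/mol and the barrier at ωB97M-V/def2-TZVP 22.7 kcal/mol: 0.9 kcal/mol apart, within the allowance; taken as it is, the barrier at B3LYP-D3(BJ)/def2-SVP misses that at ωB97M-V/def2-TZVP by 4.1 kcal/mol; this step is one of the 96 steps counted.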